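`c1ccc(-[c:9]2[n:4][n:2][cH:1][n:3][n:10]2)nc1.C[C:7]#[CH:8]`

C9 of `c1ccc(-[c:9]2[n:4][n:2][cH:1][n:3][n:10]2)nc1` carries a pyridyl group, and the ring carbon C1 carries a hydrogen. In `[CH:8]#[C:7]C`, C7 carries the methyl group and C8 a hydrogen. The reaction joins these two molecules: `c1ccc(-[c:9]2[n:4][n:2][cH:1][n:3][n:10]2)nc1.C[C:7]#[CH:8]>>C[C:7]1=[CH:8][C@H:1]2[N:2]=[N:4][C@:9]1(c1ccccn1)[N:10]=[N:3]2`. As drawn, from left to right, this step is a Diels-Alder reaction of an azine with an alkyne.

Two bonds form, C9-C7 and C1-C8. In `C[C:7]1=[CH:8][C@H:1]2[N:2]=[N:4][C@:9]1(c1ccccn1)[N:10]=[N:3]2`, C1 and C9 are the bridgeheads, linked through N2 and N4, through N3 and N10, and through C8 and C7. N10-N3 and N4-N2 rise to double bonds, and C7-C8 drops from a triple to a double bond.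

What should the structures lead one to anticipate? The forecaster reasoned that the pyridyl group would lower the acceptor orbital of the ring. It expected the methyl donor on the alkyne to give a moderate match. It thought that losing the stabilization of the ring would cost energy on the way up. The forecaster judged these points enough to name a figure for the barrier.

The two new bonds should differ in their progress. The forecaster reasoned that C1 and C8 would be the open pair of atoms. C8 was thought to carry the larger coefficient in the donor orbital of the alkyne. The pair C9 and C7 should be harder to join, since both atoms carry a substituent. The forecaster expected C1-C8 to change before C9-C7.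

The forecaster judged the step strongly exothermic and concluded that the transition state should lie early. It expected a single transition state with no intermediate, so the path should run in one stage.

Two conventions apply from here on. Unless something else is named, barriers are counted from the complex of the two partners and given in electronic energy, in the gas phase, at B3LYP-D3(BJ)/def2-SVP. By bond order is meant the Wiberg bond order in the IAO basis, by charge the IAO charge.

The atoms to look at are C9 and C7, then C1 and C8. Once 25% of the stretch of the path in which the bonds change lies behind, the electronic energy at B3LYP-D3(BJ)/def2-SVP in the gas phase has come to 17.7 kcal/mol above the complex of the two partners; C9-C7 measures 2.56 Å (bond order 0.12), C1-C8 measures 2.20 Å (0.22).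

Where does the transition state lie? 38% of the stretch of the path in which the bonds change lies before the transition state. The blind forecast that the transition state would be early holds: the two forming bonds have made 31% of their change in bond order at the transition state, on average: by that measure (under 40% early, over 60% late) it is early; where it lies on the way, in per cent of the stretch, is another measure.

How high is the transition state? The calculation arrives at a 22.9 kcal/mol barrier above the complex of the two partners, in electronic energy at ωB97M-V/def2-TZVP//B3LYP-D3(BJ)/def2-SVP in the gas phase. The path itself carries a 20.2 kcal/mol barrier above the complex of the two partners, in electronic energy at B3LYP-D3(BJ)/def2-SVP in the gas phase. The blind forecast of 21.0 kcal/mol for the barrier in electronic energy above the complex of the two partners at B3LYP-D3(BJ)/def2-SVP in the gas phase came out 0.8 kcal/mol too high, which counts as a hit.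

Do C1-C8 and C9-C7 change together or one after the other? The blind forecast that C1-C8 would change before C9-C7 along the path holds: along the path C1-C8 changes before C9-C7. C1-C8 reaches half of its change at 44% of the stretch of the path in which the bonds change; C9-C7 reaches half of its change at 62% of that stretch.

Now the shape of the whole course. The blind forecast that the path would run in one stage holds: along the path the bonds change in one stage.

The bonds to read again are C9-C7 and C1-C8. Once 99% of the stretch of the path in which the bonds change lies behind, the electronic energy at B3LYP-D3(BJ)/def2-SVP in the gas phase has come to 26.0 kcal/mol below the complex of the two partners; C9-C7 measures 1.61 Å (bond order 0.93), C1-C8 measures 1.51 Å (1.00). The point at 99% of that stretch is not the path's end: its energy stands 4.7 kcal/mol above the minimum at the product end of the path. The step comes to a reaction energy of -30.7 kcal/mol between the minima at the two ends of the path, in electronic energy at B3LYP-D3(BJ)/def2-SVP in the gas phase.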